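Which bonds have to be made and which broken, by atom label, in `c1ccc([C:6]2=[CH:7][CH2:1]C[CH2:3]2)nc1>>c1ccc([C:6]2=[CH:3]C[CH:1]=[CH:7]2)nc1.[H][H]`?

As drawn, from left to right, this step is a loss of dihydrogen from a five-membered ring (a 1,4-elimination across the ring).

The reactant is a cyclopentene. C6 and C7 are the two ends of its ring double bond. C6 carries a pyridine ring, joined through the pyridine carbon next to the nitrogen, and C7 carries one hydrogen. C1 is bonded to C7 and C3 is bonded to C6. Each of these two reacting carbons is a methylene carbon: H1 is one of the two hydrogens on C1, and H3 is one of the two on C3. A third methylene carbon links C1 to C3 and stands between the two departing hydrogens. Two molecules stand on the product side: a cyclopentadiene with the pyridine ring on C6, and dihydrogen. The new bond is H3-H1, made between hydrogens that start on different carbons. H3-C3 breaks and C1-H1 breaks, and C1 and C3 are each left with one hydrogen in the diene. C3-C6 rises to a double bond, C7-C1 rises to a double bond, and C6-C7 drops to a single bond.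

The geometries come from B3LYP-D3(BJ)/def2-SVP and stay the same at both levels; reaction energies are differences between the separate, relaxed molecules of the two sides; the energies are electronic, in the gas phase. At B3LYP/def2-SVP this step's reaction energy is 31.6 kcal/mol; at B3LYP-D3(BJ)/def2-SVP it is 33.1 kcal/mol: a shift of +1.5 kcal/mol. Among the 210 steps counted for this class, the shift has its median at +1.7 kcal/mol; +1.4 kcal/mol to +2.1 kcal/mol holds eight of ten; this step is among those counted and lies inside that span. As to a further step of the class, add 1.7 kcal/mol to its reaction energy at B3LYP/def2-SVP to estimate the one at B3LYP-D3(BJ)/def2-SVP, give or take 0.4 kcal/mol, as far as that span reaches from the median; the margin is on the shift between the two levels alone, not on how accurate either level is. This step by the rule: 31.6 kcal/mol plus 1.7 kcal/mol comes to 33.3 kcal/mol; the calculation at B3LYP-D3(BJ)/def2-SVP has 33.1 kcal/mol; the two values lie 0.2 kcal/mol apart, inside the margin.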